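Problem. In the five-membered ring of `C1=NCCO1` a hydrogen changes its partner: `C1C[N:2]=[CH:5]O1>>C1C[NH:2][C-:5]=[O+]1`. How high is the barrier above the reactant, and what kind of transition state does the step have? The convention for the answer comes next. The data set of Grambow, Pattanaik and Green reports no path followed down from this saddle point; it checked that the motion of the imaginary mode fits the bonds that change. The saddle point and the energies at ωB97X-D3/def2-TZVP are the set's: electronic energies in the gas phase, each side as the set optimised it. Ours, at B3LYP-D3(BJ)/def2-SVP on the set's geometries, are the bond orders (Wiberg, IAO basis), the IAO charges and any energy named at that level.

Solution. Read the drawn structures. H5 sits on C5 in the reactant and on N2 in the product, so C5-H5 breaks and N2-H5 forms. C5 and N2 are directly bonded, so the reacting atoms form a ring of three atoms at the saddle point. In the product C5 carries a formal negative charge and the ring oxygen a formal positive one.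

Now the height. The forecaster reasoned that a hydrogen bridging two directly bonded atoms has poor overlap and that nothing in the gas phase could relay it. It reasoned that the product should sit well above the reactant, though the lone pairs of nitrogen and oxygen would support C5. The forecaster thought the back reaction would be costly as well, and it expected the forward barrier to be the two contributions combined.

The data set's energies give a barrier above the reactant that comes to 71.2 kcal/mol. On this height, the blind forecast of 80.0 kcal/mol for the barrier lies 8.8 kcal/mol over the calculated value. The two contributions are a 25.1 kcal/mol reaction energy and a reverse barrier of 46.1 kcal/mol above the product.

Next the geometry. The forecaster expected the triangle to keep H5 close to both atoms, and it expected both partial bonds to be clearly stretched.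

The optimised saddle point has lengths of 1.29 Å for N2-H5 and 1.26 Å for C5-H5 at the transition state. For the new bond, the forecast of 1.27 Å for N2-H5 is 0.02 Å shorter than the calculated value and counts as a hit. The forecast of 1.29 Å for C5-H5 is 0.03 Å longer than the calculated value and counts as a hit. For reference, the calculation finds a C5-H5 distance of 1.08 Å in the reactant and an N2-H5 distance of 1.00 Å in the product.

Last, the kind of transition state. By bond orders, the two forming and breaking bonds have made 43% of their change in bond order on average at the transition state, and this is a central transition state.

Answer: a barrier of 71.2 kcal/mol above the reactant at ωB97X-D3/def2-TZVP; a central transition state.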